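On the left of `Clc1cccc([C:1](=[O:3])[SiH3:8])c1>>Clc1cccc([C:1][O:3][SiH3:8])c1`, the carbonyl carbon C1 carries three groups as drawn: the oxygen O3 through a double bond, the silyl group through its silicon Si8, and a substituted benzene ring. The step drawn here, read from left to right, is a 1,2-shift of silicon from carbon to oxygen in an acylsilane.

In the reactant, Si8 bears three hydrogens, and its fourth bond runs to C1. O3 is terminal and is bonded to C1 alone. Si8 and O3 stand on the same carbon and share no bond with each other. The benzene ring has six carbons: four bear hydrogen, one bears chlorine and one bears the carbonyl group. The two substituted ring carbons are separated by a single ring carbon, so the chlorine is meta to the carbonyl group. Both molecules are neutral, and no atom in either carries a formal charge as drawn.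

Three bonds change, all among the labelled atoms. Si8-O3 forms, between two atoms that are unbonded in the reactant. Si8-C1 breaks, and this removes the one link between silicon and the carbonyl carbon. C1-O3 drops to a single bond. The bond joining the benzene ring to the carbonyl carbon is a single bond on both sides of the drawn step, and the chlorine stays on its ring carbon.

In the product `[SiH3:8][O:3][C:1]c1cccc(Cl)c1`, the new Si8-O3 bond makes O3 a bridge with two single bonds, one to C1 and one to Si8. The silyl group is now attached through oxygen. C1 now bears two groups, O3 and the benzene ring, each through a single bond.

Barriers from the reactant at its lowest located minimum, in electronic energy, in the gas phase, on geometries optimised at B3LYP-D3(BJ)/def2-SVP. +1.4 kcal/mol: by so much this step's barrier moves from B3LYP/def2-SVP, 34.1 kcal/mol, to B3LYP-D3(BJ)/def2-SVP, 35.5 kcal/mol. Among the 77 steps of its class computed alike the median move is +1.4 kcal/mol; between +0.6 kcal/mol and +2.1 kcal/mol lie eight of ten: this step lies inside that span. What to allow for on a next step of this class computed alike: 0.8 kcal/mol around the barrier at B3LYP/def2-SVP with the class's median added, as in eight of ten or more of these steps. On this step itself 34.1 kcal/mol with the median added gives 35.5 kcal/mol, 0.0 kcal/mol from the 35.5 kcal/mol at B3LYP-D3(BJ)/def2-SVP: within that allowance; without the median added the miss is 1.4 kcal/mol; this step is one of the 77 steps counted.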